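Start with the groups around the reacting atoms, as the drawing has them: `CC(C)Cc1cccc(-[c:7]2[n:8][s:6][c:3](=O)[o:2]2)c1>>CC(C)Cc1cccc([C:7]#[N+:8][S-:6])c1.O=[C:3]=[O:2]`. The step drawn here, read from left to right, is a loss of carbon dioxide from a 1,3,4-oxathiazol-2-one to a nitrile sulfide.

What sits on C7? You find a benzene ring joined to it by a single bond, and that benzene ring carries an isobutyl group in the meta position, with one ring carbon between the two substituents. What sits on C3? Its one substituent is an exocyclic carbonyl oxygen, which has no label of its own. And N8 and S6? Neither bears a substituent: each has its two ring neighbours and nothing else.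

Now walk around the heterocycle. It has five ring atoms, in the order C7, N8, S6, C3, O2, and O2 closes the ring back to C7. So O2 stands between the two carbons, while S6 stands between N8 and C3.

Which bonds change? Two bonds break, C7-O2 and S6-C3. These two cuts take C3, O2 and the carbonyl oxygen out of the ring as one unit, and the five-membered ring is gone. The other fragment keeps the aryl group, C7, N8 and S6 as an open chain.

What is new in the products? In carbon dioxide, C3-O2 rises to a double bond, so C3 now bears two double bonds to oxygen. In the nitrile sulfide `CC(C)Cc1cccc([C:7]#[N+:8][S-:6])c1`, C7-N8 is drawn as a triple bond, N8 bears a formal positive charge, and S6 is a terminal atom with a formal negative charge.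

Electronic energies in the gas phase, barriers from the reactant at its lowest located minimum; both levels on geometries from B3LYP-D3(BJ)/def2-SVP. Between B3LYP-D3(BJ)/def2-SVP and B3LYP-D3(BJ)/def2-TZVP this step's barrier moves by -0.7 kcal/mol: from 33.5 kcal/mol to 32.8 kcal/mol. The class's own record, 97 steps computed alike: a median move of -0.6 kcal/mol, eight of ten from -0.8 kcal/mol to -0.3 kcal/mol: this step lies inside that span. Add the class's median to a barrier at B3LYP-D3(BJ)/def2-SVP: in eight of ten or more of these steps the sum lay within 0.3 kcal/mol of the barrier at B3LYP-D3(BJ)/def2-TZVP; on a next step of the class allow for as much. Held against this step: the sum, 32.9 kcal/mol, lies 0.1 kcal/mol from the barrier at B3LYP-D3(BJ)/def2-TZVP, 32.8 kcal/mol: inside the allowance. With the geometries unchanged, a better level, ωB97M-V/def2-TZVP, gives this step a barrier of 41.0 kcal/mol.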